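What are the two molecules of `CC(C)(C)[C:4](C1OCCO1)=[O+:6][BH3-:8]>>CC(C)(C)[C@@H:4](C1OCCO1)[O:6][BH2:8]`, which bonds change between which atoms, and where does this step stand in its class? H8-C4 has to be made and B8-H8 has to be broken. The step drawn here, read from left to right, is a hydride shift from boron to carbon in the Lewis adduct of a borane and a carbonyl compound. C4-O6 drops to a single bond on the product side. The reactant is an adduct with no net charge and two formal charges, positive on O6 and negative on B8. B8 carries three hydrogens, H8 among them, and its fourth bond goes to O6. O6 is double-bonded to C4, the carbonyl carbon of a ketone. Besides O6, C4 carries two carbon groups. One is a tert-butyl group. The other is a five-membered ring of three carbons and two oxygens, attached through the ring carbon that stands between the two oxygens; that ring carbon bears one hydrogen. The product has no formal charges. C4 has four single bonds, to the former H8, O6, the tert-butyl group and the ring carbon. These four partners differ, and C4 is drawn as a stereocentre with one defined configuration. O6 links C4 to B8, and B8 carries two hydrogens and has three bonds in all.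

Each reaction energy is taken between the reactant and the product, each at its lowest located minimum; the energies are electronic, in the gas phase; one set of geometries, optimised at B3LYP-D3(BJ)/def2-SVP, serves both levels. For this step the calculation gives a reaction energy of -40.8 kcal/mol at B3LYP-D3(BJ)/def2-SVP and of -39.8 kcal/mol at B3LYP-D3(BJ)/def2-TZVP; that is a shift of +1.0 kcal/mol. Within the class, over 253 counted steps, the same change of level shifts the reaction energy by +1.1 kcal/mol in the median, by +0.3 kcal/mol to +1.5 kcal/mol in eight of ten; this step is among those counted and lies inside that span. As to a further step of the class, add 1.1 kcal/mol to its reaction energy at B3LYP-D3(BJ)/def2-SVP to estimate the one at B3LYP-D3(BJ)/def2-TZVP; the margin is 0.8 kcal/mol, that span's farthest reach from its median; the margin is on the shift between the two levels alone, not on how accurate either level is. Worked on this step, -40.8 kcal/mol plus 1.1 kcal/mol makes -39.7 kcal/mol, against -39.8 kcal/mol at B3LYP-D3(BJ)/def2-TZVP, 0.1 kcal/mol away, inside the margin.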